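`O=[S:5]1(=O)[CH2:3][CH:7]=[CH:4][C:1](c2ccccc2)=[CH:10][CH2:8]1`

Two bonds have to break, C3-S5 and C8-S5, in this reaction: `O=[S:5]1(=O)[CH2:3][CH:7]=[CH:4][C:1](c2ccccc2)=[CH:10][CH2:8]1>>O=[S:5]=O.c1ccc(/[C:1](=[CH:4]/[CH:7]=[CH2:3])[CH:10]=[CH2:8])cc1`. As drawn, from left to right, this step is a cheletropic loss of sulfur dioxide from a 2,7-dihydrothiepine 1,1-dioxide to a hexa-1,3,5-triene whose middle double bond is cis along the chain.

On the left stands one molecule, `O=[S:5]1(=O)[CH2:3][CH:7]=[CH:4][C:1](c2ccccc2)=[CH:10][CH2:8]1`, a seven-membered ring of six carbons and one sulfur. Starting from the sulfur S5, the ring runs through C3, C7, C4, C1, C10 and C8 and back to S5. C7-C4 and C1-C10 are the drawn double bonds of the ring. S5 carries two oxygens, each doubly bonded. C3 and C8, the carbons attached to S5, are both methylene groups, each with two hydrogens; the other ring neighbour of C3 is C7, and that of C8 is C10. A phenyl ring stands on C1, the one ring carbon with no hydrogen. C7, C4 and C10 carry one hydrogen each.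

On the right stand two separate molecules. One is sulfur dioxide, `O=[S:5]=O`, made of S5 and its two oxygens, with S5 now bonded to no carbon. The other is the open chain `c1ccc(/[C:1](=[CH:4]/[CH:7]=[CH2:3])[CH:10]=[CH2:8])cc1`, with C3 at one end, C8 at the other and the phenyl ring on C1. C3-C7 rises to a double bond. C4-C1 rises to a double bond. C10-C8 rises to a double bond. C7-C4 drops to a single bond, and C1-C10 drops to a single bond.

The geometries come from B3LYP-D3(BJ)/def2-SVP and stay the same at both levels; each reaction energy is taken between the separate, relaxed molecules of the two sides; the comparison is of electronic energies in the gas phase. This step's reaction energy is 14.0 kcal/mol at B3LYP-D3(BJ)/def2-SVP and 17.5 kcal/mol at B3LYP-D3(BJ)/def2-TZVP: a shift of +3.5 kcal/mol. Within the class, over 137 counted steps, the median shift is +3.2 kcal/mol, with eight of ten between +1.7 kcal/mol and +3.9 kcal/mol; this step, one of those counted, lies inside that span. As to a further step of the class, the reaction energy at B3LYP-D3(BJ)/def2-TZVP is estimated as the one at B3LYP-D3(BJ)/def2-SVP plus 3.2 kcal/mol, with a margin of 1.5 kcal/mol, as far as that span reaches from the median; the margin is on the shift between the two levels alone, not on how accurate either level is. Applied to this step, the rule turns 14.0 kcal/mol into 17.2 kcal/mol (plus 3.2 kcal/mol), against 17.5 kcal/mol at B3LYP-D3(BJ)/def2-TZVP; the difference, 0.3 kcal/mol, is inside the margin.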